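The forecaster thought of the furan ring before anything else. The step as drawn is `COC(=O)[c:5]1o[cH:1][cH:2][cH:3]1.Fc1cc(F)cc([CH:4]=[O:6])c1>>COC(=O)[C@:5]12O[C@H:1]([CH:2]=[CH:3]1)[O:6][C@@H:4]2c1cc(F)cc(F)c1`. The step drawn here, read from left to right, is a hetero-Diels-Alder reaction of a diene with a heterodienophile. Partner A is `COC(=O)[c:5]1[cH:3][cH:2][cH:1]o1`, which bears C1, C2, C3 and C5, and partner B is `[O:6]=[CH:4]c1cc(F)cc(F)c1`, which bears C4 and O6.

The ring of partner A has five atoms. C1 and C5 are the two carbons joined to the ring oxygen, and the ester group stands on C5, while C1 carries a hydrogen. C4 is the aldehyde carbon, and it bears the difluorophenyl ring. Two bonds form, C5-C4 and C1-O6. C3-C2 rises to a double bond, and C5-C3, C2-C1 and C4-O6 each drop to a single bond. C1 ends up bearing two oxygens, the ring oxygen and O6.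

The forecaster reasoned that the ring would be a reluctant partner, since it would have to surrender the stabilisation that a furan enjoys. It argued that the ester group on C5 would pull electron density out of the ring and make it a poor nucleophile toward C4. It judged that the two fluorines would make C4 somewhat more electrophilic, and it thought this would help a little. The forecaster argued that the carbonyl oxygen would be only a modest partner for C1. The forecaster inferred that neither end would be strongly polarized toward the other.

The forecaster expected both partial bonds to have similar lengths at the saddle point, with C5-C4 slightly the shorter. It argued that the carbon-carbon contact would be the more covalent and better matched one, and that C5 would have to accommodate the ester group. The forecaster concluded that three things should push the barrier up: the lost ring stabilisation, a bicyclic acetal with a quaternary bridgehead, and the lack of any acid activation. It pictured a transition state roughly midway between reactants and product.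

The calculation locates a saddle point with a single imaginary frequency of 574i cm-1. The reacting atoms form a ring of six atoms in this endo transition state. The path has a single stage.

How long are the two new contacts at the top of the path? The optimised structure has C5-C4 measuring 2.00 Å at the transition state. The forecast of 2.14 Å for C5-C4 came out 0.14 Å too long, which counts as a hit. The carbon-oxygen contact comes out with C1-O6 measuring 1.78 Å. The forecast of 2.22 Å for C1-O6 came out 0.44 Å too long. For scale, the finished molecule has C5-C4 measuring 1.60 Å at the product end of the path and C1-O6 measuring 1.45 Å.

How far have the bonds come at that point? The bond orders are of Wiberg's kind, in the IAO basis and the charges are IAO charges, at B3LYP-D3(BJ)/def2-SVP. The two new bonds stand at a bond order of 0.50 for C5-C4 at the transition state and a bond order of 0.52 for C1-O6. The two forming bonds have made 58% of their change in bond order on average. The blind forecast that the transition state would be central holds: this is a central transition state. At the transition state, C1-O6 and C5-C4 are about equally far along, and along the path C1-O6 and C5-C4 change together.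

The old ring bonds at the saddle point come out as a bond order of 1.67 for C3-C2 at the transition state, a bond order of 1.17 for C5-C3 and a bond order of 1.16 for C2-C1. The aldehyde group, for its part, shows a bond order of 1.28 for C4-O6.

Which way does electron density travel between the two molecules? Partner A has given up 0.22 e of charge at the transition state, and partner B has taken up 0.22 e of charge at the transition state. On the orbital side, the gap from the HOMO of partner A to the LUMO of partner B at B3LYP-D3(BJ)/def2-SVP, 4.4 eV, is smaller than the gap from the HOMO of partner B to the LUMO of partner A at B3LYP-D3(BJ)/def2-SVP, 6.2 eV.

That leaves the cost of the step. Unless the sentence names something else, read every energy as electronic energy with zero-point energy at M06-2X/def2-TZVP on geometries from B3LYP-D3(BJ)/def2-SVP in the gas phase and every barrier as measured from the separated molecules. What does it take to bend the two molecules into the shape of the saddle point? The electronic distortion energy of partner A at B3LYP-D3(BJ)/def2-SVP in the gas phase, 32.8 kcal/mol, is larger than that of partner B, 16.6 kcal/mol. Against that bill stands an electronic interaction energy of -25.8 kcal/mol between the two distorted partners at the transition state at B3LYP-D3(BJ)/def2-SVP in the gas phase. The 32.8 kcal/mol of electronic energy to distort partner A, the 16.6 kcal/mol of electronic energy to distort partner B and the electronic interaction energy of -25.8 kcal/mol between them add up to the barrier of 23.6 kcal/mol in electronic energy above the separated molecules at B3LYP-D3(BJ)/def2-SVP in the gas phase.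

For the whole step, from the two starting molecules to the bicycle, the calculation gives a reaction energy of 11.4 kcal/mol in electronic energy with zero-point energy between the separate, relaxed molecules of the two sides at M06-2X/def2-TZVP//B3LYP-D3(BJ)/def2-SVP in the gas phase. The climb to the saddle point, in the energy used throughout this text, is a barrier that comes to 25.6 kcal/mol in electronic energy with zero-point energy above the separated molecules at M06-2X/def2-TZVP//B3LYP-D3(BJ)/def2-SVP in the gas phase. The blind forecast of 31.0 kcal/mol for the barrier in electronic energy with zero-point energy above the separated molecules at M06-2X/def2-TZVP//B3LYP-D3(BJ)/def2-SVP in the gas phase came out 5.4 kcal/mol too high.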